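`CC(=O)/[CH:2]=[N+:7](\C)[CH2-:6].C[CH:4]=[CH2:8]`

Notes to self, read off the drawing and nothing else for now. The three-atom partner runs C2, N7, C6. C2 carries an acetyl group and one hydrogen, and it is drawn double-bonded to N7. N7 has the formal plus charge and a methyl group. C6 is a methylene end with the formal minus charge, singly bonded to N7. The other partner is small: C4 carries a methyl group and one hydrogen, C8 is a bare methylene end, and the two are joined by the double bond.

Written out, the step is `CC(=O)/[CH:2]=[N+:7](\C)[CH2-:6].C[CH:4]=[CH2:8]>>CC(=O)[C@@H:2]1[N:7](C)[CH2:6][CH2:8][C@H:4]1C`. As drawn, from left to right, this step is a 1,3-dipolar cycloaddition of an azomethine ylide to an alkene.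

Two bonds form: C2-C4 and C6-C8. The drawing pairs the methylene end C6 with the methylene end C8, and the substituted end C2 with the substituted end C4. C4-C8 drops to a single bond, and so does C2-N7. The drawn product is a five-membered ring holding one nitrogen. N7 carries no formal charge there and keeps its methyl group; C2 and C4 are both drawn as stereocentres, and the acetyl group and the methyl group stay where they were.

Still open: where the energy peaks along this path, and how high that peak stands. For the numbers, unless something else is named, an energy here is an electronic energy at B3LYP-D3(BJ)/def2-SVP in the gas phase and a barrier is counted from the complex of the two partners. Bond orders are Wiberg bond orders in the IAO basis and charges are IAO charges.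

Look at C2-C4 and C6-C8: once 26% of the stretch of the path in which the bonds change lies behind, the electronic energy at B3LYP-D3(BJ)/def2-SVP in the gas phase has come to 5.0 kcal/mol above the complex of the two partners; C2-C4 measures 2.65 Å (bond order 0.13), C6-C8 measures 2.44 Å (0.19).

Where does the transition state lie? 39% of the stretch of the path in which the bonds change lies before the transition state. The transition state is exo, with the acetyl carbonyl group s-cis to the C2-N7 double bond. How much of the change in bond order is done at the transition state? The two forming bonds have made 29% of their change in bond order at the transition state, on average: by that measure (under 40% early, over 60% late) it is early; where it lies on the way, in per cent of the stretch, is another measure.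

How high is the transition state? The calculation gives a barrier that comes to 6.4 kcal/mol above the complex of the two partners, in electronic energy at B3LYP-D3(BJ)/def2-SVP in the gas phase. Beside it stands a barrier that comes to 9.1 kcal/mol above the complex of the two partners, in electronic energy at ωB97M-V/def2-TZVP//B3LYP-D3(BJ)/def2-SVP in the gas phase. The path has a single stage.

Then the same pair again, C2-C4 and C6-C8: once 50% of the stretch of the path in which the bonds change lies behind, the electronic energy at B3LYP-D3(BJ)/def2-SVP in the gas phase has come to 4.7 kcal/mol above the complex of the two partners; C2-C4 measures 2.42 Å (bond order 0.35), C6-C8 measures 2.06 Å (0.55). At 50% of that stretch the path is not yet at its end: the energy there lies 44.4 kcal/mol above the minimum at the product end of the path. The calculation gives a -39.7 kcal/mol reaction energy between the minima at the two ends of the path, in electronic energy at B3LYP-D3(BJ)/def2-SVP in the gas phase. For steps of this kind the more reliable ωB97M-V/def2-TZVP puts the reaction energy about 9 kcal/mol lower than B3LYP-D3(BJ)/def2-SVP does, which would make it about -49 kcal/mol for this step.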